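A: Two bonds change in `CS(=O)(c1[nH]c(-c2cccc3c2[n:3]cc(Br)c3)nn1)=O.[CH2:5](c1ccc(cc1)F)[Br:6]>>O=S(c1nnc(-c2cccc3cc(Br)c[n+:3]([CH2:5]c4ccc(F)cc4)c32)[nH]1)(=O)C.[Br-:6]`: N3-C5 forms and C5-Br6 breaks.

B: Which atoms are those in the drawn molecules?

A: N3 is the ring nitrogen of the substrate's fused bicycle, and C5 is the methylene carbon of the fluorobenzyl bromide. Two neutral reactants give a cation bearing the formal charge on N3, and a bromide anion. The change drawn is a substitution of halide by a pyridine-type nitrogen.

B: How high is the saddle point between those pictures? And can one number describe it, or does it depend on the kind of energy and the zero?

A: Before any number: the measure is gas-phase electronic energy, from the separate molecules, save where noted. Behind energies and coordinates stands OrbMol v2, a neural network potential. The saddle point of this step carries a barrier of 30.3 kcal/mol, in electronic energy, above the separated molecules. A single starting conformer stands behind the barrier.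

B: That is bare electronic energy. What does the same saddle point carry in free energy?

A: It carries a barrier of 45.5 kcal/mol, in free energy (1 atm, 298 K, low modes after Grimme), above the separated molecules. Free energy in place of electronic energy raises the barrier measured from the isolated molecules by 15.2 kcal/mol.

B: What is the treatment of low modes after Grimme?

A: Each vibration's entropy is taken between that of an oscillator and that of a free rotor, the softer vibration standing closer to the rotor.

B: Two partners give two zeros. What stands on the other one?

A: The saddle point carries a barrier of 31.6 kcal/mol, in electronic energy, above the complex of both partners. From the two partners' complex the electronic barrier is 1.3 kcal/mol higher than from the isolated molecules.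

B: And the free energy on that zero?

A: Here the saddle point carries a barrier of 32.6 kcal/mol, in free energy, above the complex of both partners. The potential was fitted to ωB97M-V with def2-TZVPD.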